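Which numbers can stand as "the barrier" of one saddle point, and what does each of them count?

The bonds to make in `Cl[C:1]#[N+:2][O-:4].CN(Cc1ccccc1)[C:8]#[N:6]>>CN(Cc1ccccc1)[c:8]1[o:4][n:2][c:1](Cl)[n:6]1` are C1-N6 and O4-C8, and no bond breaks outright. In the drawing of `[O-:4][N+:2]#[C:1]Cl`, C1 carries the chlorine and a triple bond to N2, which bears the positive formal charge, and N2 is joined to O4, which bears the negative one. In `CN([C:8]#[N:6])Cc1ccccc1`, C8 stands on the amine nitrogen that holds the methyl and benzyl groups, with a triple bond to N6. The two new bonds close a ring of five atoms, C1, N2, O4, C8 and N6, with the chlorine still on C1 and the amine nitrogen still on C8.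

As drawn, from left to right, this step is a 1,3-dipolar cycloaddition of a nitrile oxide to a cyano group.

Two things are open. How high does the saddle point stand, and what becomes of that height when the kind of energy changes? From which starting point is it counted?

The answer needs a convention. What follows is electronic energy at ωB97M-V/def2-TZVP on geometries from B3LYP-D3(BJ)/def2-SVP in the gas phase, with each barrier counted from the separated molecules, wherever nothing else is named. On that footing the step has a barrier that comes to 9.1 kcal/mol above the separated molecules, in electronic energy at ωB97M-V/def2-TZVP//B3LYP-D3(BJ)/def2-SVP in the gas phase.

The next rung of the ladder brings a barrier that comes to 9.8 kcal/mol above the separated molecules, in electronic energy with zero-point energy at ωB97M-V/def2-TZVP//B3LYP-D3(BJ)/def2-SVP in the gas phase. At B3LYP-D3(BJ)/def2-SVP in the gas phase, electronic energy with zero-point energy in place of electronic energy moves the barrier, counted from the separated molecules, by 0.7 kcal/mol: the two values count as about the same. One rung on stands a barrier that comes to 9.0 kcal/mol above the separated molecules, in enthalpy at ωB97M-V/def2-TZVP//B3LYP-D3(BJ)/def2-SVP in the gas phase. At B3LYP-D3(BJ)/def2-SVP in the gas phase, enthalpy in place of electronic energy moves the barrier, counted from the separated molecules, by 0.1 kcal/mol: the two values count as about the same.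

The free energy of activation is the difference in Gibbs free energy between the transition state and the starting point, the quantity that enters the rate constant of transition state theory. For this step the calculation arrives at a barrier that comes to 22.4 kcal/mol above the separated molecules, in free energy (harmonic, 1 atm) at ωB97M-V/def2-TZVP//B3LYP-D3(BJ)/def2-SVP in the gas phase. At B3LYP-D3(BJ)/def2-SVP in the gas phase, free energy (harmonic, 1 atm) in place of electronic energy raises the barrier, counted from the separated molecules, by 13.3 kcal/mol. The treatment of the low modes is the next choice, and it leads to a barrier that comes to 22.3 kcal/mol above the separated molecules, in free energy (low modes after Grimme, 1 atm) at ωB97M-V/def2-TZVP//B3LYP-D3(BJ)/def2-SVP in the gas phase. The standard state is the last choice, and it leads to a barrier that comes to 20.5 kcal/mol above the separated molecules, in free energy (harmonic, 1 M) at ωB97M-V/def2-TZVP//B3LYP-D3(BJ)/def2-SVP in the gas phase. Both choices at once bring a barrier that comes to 20.4 kcal/mol above the separated molecules, in free energy (low modes after Grimme, 1 M) at ωB97M-V/def2-TZVP//B3LYP-D3(BJ)/def2-SVP in the gas phase.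

Up to here every count began at the separated molecules. The two partners also form a complex, and that minimum at the reactant end of the path is a zero of its own. From it the step has a barrier that comes to 15.1 kcal/mol above the complex of the two partners, in electronic energy at ωB97M-V/def2-TZVP//B3LYP-D3(BJ)/def2-SVP in the gas phase. On the free-energy side the same zero gives a barrier that comes to 17.8 kcal/mol above the complex of the two partners, in free energy (harmonic, 1 atm) at ωB97M-V/def2-TZVP//B3LYP-D3(BJ)/def2-SVP in the gas phase.

How far apart do the two zeros lie? Counted from the complex of the two partners the barrier in electronic energy at B3LYP-D3(BJ)/def2-SVP in the gas phase is 7.5 kcal/mol higher than counted from the separated molecules. The depth of the complex is no sharp number here: in a double-zeta basis close partners borrow each other's basis functions, and that lowers both the complex and the transition state by a few kcal/mol against the separated molecules.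

Where does the step lead? The step shows a reaction energy of -67.0 kcal/mol between the minima at the two ends of the path, in electronic energy at B3LYP-D3(BJ)/def2-SVP in the gas phase. The path has a reaction energy of -73.3 kcal/mol between the minima at the two ends of the path, in electronic energy at ωB97M-V/def2-TZVP//B3LYP-D3(BJ)/def2-SVP in the gas phase.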